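The acetoxymethyl member: `[CH:5]#[CH:1].CC(=O)OC[S:6][OH:8]>>CC(=O)OC[S@:6]([CH:1]=[CH2:5])=[O:8]`. The 3-pyridyl member: `[CH:5]#[CH:1].c1cncc([S:6][OH:8])c1>>c1cncc([S@:6]([CH:1]=[CH2:5])=[O:8])c1`.

The two reactions shown share their class: either one, taken from left to right as drawn, is a syn addition of a sulfenic acid to an alkyne over five centres, giving the vinyl sulfoxide.

Both the acetoxymethyl member and the 3-pyridyl member have the same alkyne on the left-hand side, with carbons C1 and C5, beside a sulfenic acid in which S6 carries O8 and O8 carries H8. On the right-hand side of each stands one molecule, the vinyl sulfoxide. The bond changes are the same in both reactions. The right-hand side has two bonds that the left-hand side lacks: C5-H8 forms and C1-S6 forms. O8-H8 breaks. C5-C1, drawn triple on the left, is drawn double on the right, and the sulfur-oxygen bond, single on the left, is drawn double on the right. The one group that is changed is the group on S6, and on each side of each reaction it sits directly on that atom, one of the atoms whose bonds change. In the acetoxymethyl member S6 holds a methylene carbon, which carries the oxygen of an acetate ester. In the 3-pyridyl member S6 holds a carbon of a pyridine ring, and one ring carbon stands between that carbon and the ring nitrogen.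

Which member has the lower, that is the more negative, reaction energy is said only for differences above 1.0 kcal/mol; only the medium changes; the reaction energies stay electronic and at B3LYP-D3(BJ)/def2-SVP; the structures of reactants and products were optimised once, in the gas phase, and both media use them; for both members the reaction energy is taken between the separate, relaxed molecules of the two sides, right-hand side less left-hand side.

The acetoxymethyl member has a reaction energy of -21.8 kcal/mol in the gas phase, the 3-pyridyl member one of -25.9 kcal/mol: the 3-pyridyl member is lower in reaction energy by 4.1 kcal/mol.

In a conductor-like polarizable continuum model of toluene the acetoxymethyl member shows a reaction energy of -22.0 kcal/mol, the 3-pyridyl member one of -24.7 kcal/mol: the 3-pyridyl member is lower in reaction energy by 2.7 kcal/mol.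

On paper, the 3-pyridyl member's reaction forwards and the acetoxymethyl member's backwards add up to an exchange, whose energy is the 3-pyridyl member's reaction energy less the acetoxymethyl member's.

As the medium changes, the acetoxymethyl member's reaction energy shifts by -0.2 kcal/mol, the 3-pyridyl member's by +1.2 kcal/mol; the difference was -4.1 kcal/mol and becomes -2.7 kcal/mol: a change of 1.4 kcal/mol.

The count for this class covers 279 pairs built from 200 reactions: by size, reaction energies shift by 0.6 kcal/mol in the median and differences change by 0.3 kcal/mol; eight in ten differences change by no more than 0.5 kcal/mol; of 191 pairs with a lower member in the gas phase, that member is still the lower in the conductor-like model of toluene in 181, the other one in none, and the call is too close in 10; the pairs counted for the class include this pair.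

If a further pair from the class is to be judged, no correction is applied: the difference in the gas phase is taken over in the conductor-like model of toluene, and eight times out of ten that misses by 0.5 kcal/mol or less; the ranking is kept in 181 of 191 ranked pairs; for a single reaction energy the median shift is 0.6 kcal/mol: at least twice a difference's 0.3 kcal/mol; agreement between the two settings is counted; the accuracy of the continuum model is a separate matter.

The rule, applied to this pair, misses by 1.4 kcal/mol, outside the 0.5 kcal/mol allowed; the ranking is the same both times: the 3-pyridyl member lies lower in the gas phase and in the conductor-like model of toluene.

How often such an estimate holds was counted on some computed cases of the class; for further cases it may hold less often.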